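Let me read the drawing. The step is `CCO[C:6](=[CH2:7])[CH2:9][O:4][C:2](C)=[S:5]>>CCO[C:6]([CH2:7][S:5][C:2](C)=[O:4])=[CH2:9]`. On the left, C6 carries an ethoxy group and has two carbon neighbours: the methylene end C7, joined by a double bond, and the methylene C9, joined by a single bond. C9 holds O4. O4 is joined to C2. C2 carries a methyl group and is double bonded to the sulfur S5. On the right, S5 sits on C7 and on C2. C2 keeps its methyl group and is double bonded to O4. C6 keeps its ethoxy group and is double bonded to C9.

The step drawn here, read from left to right, is a [3,3] rearrangement of an O-allylic thiono compound to the S-allylic thiolo compound, drawn as one step.

Now I name the changes. S5-C7 forms. O4-C9 breaks. C2-O4 rises to a double bond. S5-C2 drops to a single bond. C9-C6 rises to a double bond. C6-C7 drops to a single bond. I trace the atoms: S5, C2, O4, C9, C6, C7. They form a ring of six atoms at the transition state, and the calculation has it as a chair. Two things are open for me: where the transition state lies, and whether the bond that forms and the bond that breaks change together or one after the other.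

I fix my terms now. The setting, unless another is named: electronic energy, B3LYP-D3(BJ)/def2-SVP, the gas phase, with a barrier measured from the minimum at the reactant end of the path. By bond order is meant the Wiberg bond order in the IAO basis, by charge the IAO charge.

I start with S5, C7, O4 and C9. The point at 1% of the stretch of the path in which the bonds change has an electronic energy at B3LYP-D3(BJ)/def2-SVP in the gas phase of 19.1 kcal/mol above the minimum at the reactant end of the path, with 2.83 Å for S5-C7 (bond order 0.05), 1.48 Å for O4-C9 (0.87).

Where does the transition state lie? The transition state lies at 36% of the stretch of the path in which the bonds change.

How high is the barrier there? The climb comes to a 31.9 kcal/mol barrier at B3LYP-D3(BJ)/def2-SVP in the gas phase, in electronic energy, above the minimum at the reactant end of the path. The second figure for it is a 38.0 kcal/mol barrier at ωB97M-V/def2-TZVP//B3LYP-D3(BJ)/def2-SVP in the gas phase, in electronic energy, above the minimum at the reactant end of the path.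

How far have the bonds come there? Judged by how far the bond changes have come at the transition state, 43% on average (under 40% early, over 60% late), the transition state is central; the per cent of the stretch says where it lies on the way, which is another measure.

Do O4-C9 and S5-C7 change together or one after the other? Along the path O4-C9 changes before S5-C7.

Which of the two has come further at the transition state? O4-C9 is further along than S5-C7 at the transition state.

At what point is each bond half changed? O4-C9 is half changed at 32% of the stretch of the path in which the bonds change, and S5-C7 is half changed at 51% of that stretch.

The path has a single stage.

Now I look at S5, C7, O4 and C9 once more. The point at 96% of the stretch of the path in which the bonds change has an electronic energy at B3LYP-D3(BJ)/def2-SVP in the gas phase of 10.3 kcal/mol above the minimum at the reactant end of the path, with 1.99 Å for S5-C7 (bond order 0.88), 2.55 Å for O4-C9 (0.03).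

From the point at 96% of that stretch the energy has 20.2 kcal/mol yet to fall to the minimum at the product end of the path. The step has a reaction energy of -9.9 kcal/mol at B3LYP-D3(BJ)/def2-SVP in the gas phase, in electronic energy, between the minima at the two ends of the path.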